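`CCCCSc1sc(-c2cc[nH]n2)c2c1[C:2](=[O:5])CC(C)(C)C2.[IrH+:3]<-1<-2<-3<-4<-5([O:6]CC[NH:7]5C)<-[cH]5[cH]4[cH]3[cH-]1[cH]52`

Dear colleague, our organic partner is a ketone, and the site in play is the carbonyl C2-O5, which sits in a six-membered ring fused to a thiophene. C2 is bonded directly to a thiophene carbon. The far side of that six-membered ring carries a pair of methyl groups on one carbon. The thiophene has a butyl chain attached through an outer sulfur on one carbon beside its ring sulfur, and a pyrazole ring on the other carbon beside it. Here is the whole step: `CCCCSc1sc(-c2cc[nH]n2)c2c1[C:2](=[O:5])CC(C)(C)C2.[IrH+:3]<-1<-2<-3<-4<-5([O:6]CC[NH:7]5C)<-[cH]5[cH]4[cH]3[cH-]1[cH]52>>CCCCSc1sc(-c2cc[nH]n2)c2c1[C@@H:2]([OH:5])CC(C)(C)C2.[Ir+:3]<-1<-2<-3<-45(<-[cH-]6[cH]1[cH]2[cH]3[cH]46)[O:6]CC[N:7]5C`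

The step is the reduction of a carbonyl group by an iridium hydride and the amine bound beside it. By the drawing, C2-H3 and O5-H7 form, and Ir3-H3 and N7-H7 break. Energies and geometries were taken from OrbMol v2, a neural network potential. In the starting complex Ir3 bears cyclopentadienyl and an amino alkoxide. H3 sits directly on Ir3, and H7 sits on N7 beside a methyl group. An ethylene link joins O6 to N7, which gives a five-membered ring with the metal. In the end drawing, C2 is a stereocentre carrying the alcohol oxygen O5, and N7 holds its methyl group, the chain carbon and Ir3. The whole is neutral, as the charges drawn on the metal and on its ring cancel.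

The drawing leaves several matters open. Do the partners stay in one unit at both ends? Which way does the aromatic ring on C2 lie relative to the metal's ring? Does H3 reach C2 before H7 has left N7? And how much energy does the step cost?

Now take the shape, point by point. At the start and at the end the two drawn molecules lie together as a single complex. The aromatic ring on C2 points away from the ring ligand of Ir3, and the opposite arrangement was not computed. On the metal side, Ir3-H3 is 1.59 Å at the outset and 1.89 Å at the top, and N7-H7 runs from 1.02 Å at the outset to 1.21 Å at the top. The hydride still bridges metal and carbon at the saddle point, nearer to carbon, while the proton is on the move. The angle Ir3-H3-C2 measures 152° at the top. Turning to the carbonyl, O5-C2 moves from 1.22 Å through 1.33 Å at the top to 1.41 Å. The chelate tells its own part. Ir3-N7 goes from 2.15 Å at the outset to 2.08 Å at the top and to 1.93 Å at the finish, and at the outset Ir3-O6 is 2.05 Å, at the top 1.99 Å, at the finish 1.97 Å. The new bonds complete the picture. At the top C2-H3 is 1.24 Å, at the finish 1.10 Å, and O5-H7 is 0.97 Å at the finish. No length is given for O5-H7 at the saddle point, where the method is less certain.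

Now for the energies. OrbMol v2 imitates ωB97M-V/def2-TZVPD, and a small network trained at that level on similar steps corrected its electronic energies. Zero-point energy is not part of the electronic energies, and a hydrogen moves in this step. Numbers mean gas-phase electronic energy, counted from the starting minimum. The step takes a climb of 32.3 kcal/mol to the saddle point. Just one starting conformer and arrangement of the partners was followed. Counted from the start, the final form is 15.6 kcal/mol higher, and the final form then faces a barrier of 16.7 kcal/mol for the way back. This is a single step of the cycle, from a complex taken as already formed.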